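`C[C:6]1=[CH:8]C[CH:2]=[CH:4]1.CCC[CH:5]=[O:7]`

What does exchanging the methyl group on C6 for a methoxycarbonyl group do to the barrier and to the transition state of the reaction `C[C:6]1=[CH:8]C[CH:2]=[CH:4]1.CCC[CH:5]=[O:7]>>CCC[C@@H:5]1[C@@H:2]2C[C@@H:8]([C:6](C)=[CH:4]2)[O:7]1`, the second diene being `COC(=O)C1=CCC=C1`?

The bonds change in a ring of six atoms: C2, C4, C6 and C8 of the diene, with C5 and O7 of the aldehyde. Two bonds form, C2-C5 and C8-O7. C5-O7 drops to a single bond, C2-C4 drops to a single bond, C6-C8 drops to a single bond, and C4-C6 rises to a double bond. The group that varies stands on C6. That carbon is one of the two inner carbons of the diene, C4 being the other, and it forms neither new bond. It is bonded directly to C8, which receives O7, and it lies two bonds from C2 by way of C4.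

Two questions stand open. How high is the barrier in each member? And what does each transition state look like, bond by bond and charge by charge?

For the energies, here the level is ωB97M-V/def2-TZVP//B3LYP-D3(BJ)/def2-SVP in the gas phase, energies are told in electronic energy and a barrier is measured from the separated molecules, save where something else is named. Each member's transition state is the exo one; the endo paths are not compared here. In the calculation, from the methyl member to the methoxycarbonyl member the barrier in electronic energy above the separated molecules at ωB97M-V/def2-TZVP//B3LYP-D3(BJ)/def2-SVP in the gas phase goes down by 1.2 kcal/mol, from 23.3 kcal/mol to 22.1 kcal/mol.

The transition states come next. By bond order is meant the Wiberg bond order in the IAO basis, by charge the IAO charge, at B3LYP-D3(BJ)/def2-SVP. Of the two new bonds, the one to take up now is C8-O7, at the neighbour of the carbon that bears the varied group. How far has it come? The share of its change in bond order that C8-O7 has made at the transition state of the methyl member, 35%, is smaller than that at the transition state of the methoxycarbonyl member, 41%. Within one member the two new bonds can be compared as well: at the transition state of the methyl member, C8-O7 is less advanced than C2-C5.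

C8 and O7 are the two ends of this bond. What charge does each carry in the two members? The charge on C8 at the transition state of the methoxycarbonyl member, 0.03 e, is more positive than that at the transition state of the methyl member, 0.00 e. On the oxygen end, the charge on O7 at the transition state of the methyl member, -0.49 e, is more negative than that at the transition state of the methoxycarbonyl member, -0.46 e.

The other new bond, C2-C5, joins the aldehyde carbon to the diene terminus two bonds from C6. How do the members compare there? The two members are about the same in the share of its change in bond order that C2-C5 has made, the charge on C2 and the charge on C5, all at the transition state.

Where on the path does the saddle point stand? The transition state is central in both members.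

The step ends in the bicyclic products `CCC[C@H]1O[C@H]2C[C@@H]1C=C2C` and `CCC[C@H]1O[C@H]2C[C@@H]1C=C2C(=O)OC`. The reaction energy in electronic energy between the separate, relaxed molecules of the two sides at ωB97M-V/def2-TZVP//B3LYP-D3(BJ)/def2-SVP in the gas phase for the methyl member, -11.4 kcal/mol, and that for the methoxycarbonyl member, -11.3 kcal/mol, are about the same.

The barriers can also be read from the energies of the geometry calculation itself. The barrier in electronic energy above the separated molecules at B3LYP-D3(BJ)/def2-SVP in the gas phase for the methyl member, 19.3 kcal/mol, and that for the methoxycarbonyl member, 18.5 kcal/mol, are about the same.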